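`C/[N:9]=[C:3](\C(F)(F)F)[O:2][c:4]1ccc(C=O)cc1>>C[N:9]([C:3](C(F)(F)F)=[O:2])[c:4]1ccc(C=O)cc1`

`C/[N:9]=[C:3](\C(F)(F)F)[O:2][c:4]1ccc(Cl)cc1>>C[N:9]([C:3](C(F)(F)F)=[O:2])[c:4]1ccc(Cl)cc1`

One class holds both reactions shown: taken from left to right as drawn, either one is a Chapman rearrangement.

Common to the formyl member and the chloro member: one molecule on each side, and the same four labelled atoms, C3, O2, C4 and N9. The left-hand side of each is an aryl imidate. C3 carries a trifluoromethyl group, is double-bonded to N9 and single-bonded to O2. N9 carries a methyl group. O2 links C3 to C4, a carbon of the benzene ring. The right-hand side of each is a tertiary amide, with C3 as the carbonyl carbon, O2 as its oxygen, and N9 as the amide nitrogen bearing the ring.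

Bond changes, once for both: C4-N9 forms and C4-O2 breaks. O2-C3 rises to a double bond, and C3-N9 drops to a single bond.

The one group that changes: the formyl member has a formyl group on the benzene ring, and the chloro member has a chlorine atom there. On both sides of each reaction, that group sits para to C4. That puts it three ring bonds from C4, and C4 is the one ring atom whose bonds change. On the left-hand side, the ring is tied to C3 through O2; on the right-hand side, through N9.

What is compared throughout is the electronic reaction energy in the gas phase; lower means further towards the negative; at 1.0 kcal/mol or less apart, two reaction energies are too close to call; a reaction energy is, for both members, the difference between the reactant and the product, each at its lowest located minimum, left-hand side subtracted from right-hand side; the structures of reactants and products were optimised once, at B3LYP-D3(BJ)/def2-SVP, and both levels use them.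

At B3LYP-D3(BJ)/def2-SVP, -20.3 kcal/mol is computed as the reaction energy of the formyl member, -21.5 kcal/mol as that of the chloro member; the difference comes to 1.2 kcal/mol, and the lower value belongs to the chloro member.

The formyl member has a reaction energy of -20.2 kcal/mol at ωB97M-V/def2-TZVP, the chloro member one of -21.4 kcal/mol: the chloro member is lower in reaction energy by 1.2 kcal/mol.

The difference, the chloro member's reaction energy less the formyl member's, is itself a reaction energy: that of a formal exchange, the chloro member's reaction run forwards and the formyl member's run backwards.

The formyl member's reaction energy shifts by +0.1 kcal/mol between B3LYP-D3(BJ)/def2-SVP and ωB97M-V/def2-TZVP; the chloro member's shifts by +0.1 kcal/mol; the difference is -1.2 kcal/mol both times: unchanged to the tenth.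

For 178 counted pairs from 132 reactions of the class, a pair's difference changes by a median of 0.5 kcal/mol, against 1.3 kcal/mol for a reaction energy alone, both as sizes; in eight pairs out of ten the change is 0.9 kcal/mol or less; for the 67 pairs that can be ranked at B3LYP-D3(BJ)/def2-SVP, the ranking at ωB97M-V/def2-TZVP is the same in 48, reversed in none and too close to call in 19; this pair is one of the pairs counted for the class.

Looking ahead to the next pair of this class, the difference at ωB97M-V/def2-TZVP can be put equal to the one at B3LYP-D3(BJ)/def2-SVP, a rule that is off by 0.9 kcal/mol or less eight times out of ten; in 48 of the 67 ranked pairs the lower member stays the same; single reaction energies are shifted at least twice as much, 1.3 kcal/mol against 0.5 kcal/mol in the median; whether either level is right in itself, these counts do not say.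

In this pair the difference is the same to the tenth at both settings, within the rule's 0.9 kcal/mol; at B3LYP-D3(BJ)/def2-SVP as at ωB97M-V/def2-TZVP, the lower reaction energy belongs to the chloro member.

How often such an estimate holds was counted on some computed cases of the class; for further cases it may hold less often.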